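`CC/[N:8]=[N+:6](\C)[N-:5]C(C)=O.[CH:4]#[CH:3]`

The bonds to be made and broken, at N8, N5, C4 and C3, can be read straight from the drawing: `CC/[N:8]=[N+:6](\C)[N-:5]C(C)=O.[CH:4]#[CH:3]>>CC[N:8]1[N:6](C)[N:5](C(C)=O)[CH:3]=[CH:4]1`. As drawn, from left to right, this step is a 1,3-dipolar cycloaddition of an azimine to an alkyne.

The azimine is an open chain of three nitrogens, N8, N6 and N5. N8, at one end, carries an ethyl group through its methylene carbon and is joined to N6 by a double bond. N6, the middle nitrogen, carries a methyl group and the formal plus charge. N5, at the other end, carries the formal minus charge and an acetyl group, attached through the carbonyl carbon. The alkyne is acetylene: C3 and C4 are joined by a triple bond, and each carries one hydrogen. Two new bonds form, N8-C4 and N5-C3, and each joins an end nitrogen of the chain to one alkyne carbon. N8-N6 drops to a single bond. C4-C3 is drawn as a double bond in the product. The product is a neutral five-membered ring of N8, N6, N5, C3 and C4, with the ethyl group on N8, the methyl group on N6 and the acetyl group on N5.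

All barriers rest on electronic energies from B3LYP-D3(BJ)/def2-SVP; no structure was relaxed in a solvent model: each such model acts on the gas-phase geometries as they are; the zero of every barrier is the separated molecules. For this step a barrier of 8.3 kcal/mol in the gas phase stands beside one of 10.2 kcal/mol in a conductor-like polarizable continuum model of toluene; the shift with the change of medium is +1.9 kcal/mol. Among the steps counted for the class, 406 in all, eight of ten shifts lie from +0.8 kcal/mol to +3.3 kcal/mol, around a median of +2.0 kcal/mol; this step belongs to those counted and lies within that span. Should a further step of the class come up, the class's rule gives that step's barrier in the conductor-like model of toluene as the one in the gas phase plus 2.0 kcal/mol, plus or minus 1.3 kcal/mol, the span's greatest distance from the median; the margin is on the shift alone, not on how true the continuum model is; the margin of this class is larger than half of its median shift (1.3 kcal/mol against 2.0 kcal/mol): in eight of ten counted steps the barrier shifts the same way, by +0.8 kcal/mol at one end and +3.3 kcal/mol at the other. Worked through for this step, 8.3 kcal/mol plus 2.0 kcal/mol equals 10.3 kcal/mol, while the conductor-like model of toluene gives 10.2 kcal/mol; the gap, 0.1 kcal/mol, lies inside the margin; with nothing added the gap would be 1.9 kcal/mol.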